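In `C[c:4]1[cH:2][cH:9]oc(=O)[cH:1]1`, the six-membered ring holds one oxygen and a carbonyl carbon bonded to it. C1 stands next to that carbonyl carbon, C9 is bonded to the ring oxygen, and C4, which carries a methyl group, lies between C1 and C2. In `CO[C:8]#[C:7]C`, the triple bond C8-C7 has a methoxy group on C8 and a methyl group on C7.

The product as drawn is `CO[C:8]1=[C:7](C)[C@@H:9]2OC(=O)[C@H:1]1[C:4](C)=[CH:2]2`. The new bonds are C1-C8 and C9-C7, so the carbon with the methoxy group ends up on the carbon next to the carbonyl carbon, and the carbon with the methyl group on the carbon next to the ring oxygen. C4-C2 rises to a double bond, C1-C4 and C2-C9 drop to single bonds, and C8-C7 goes from triple to double.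

As drawn, from left to right, this step is a Diels-Alder reaction of a 2-pyrone with an alkyne.

Several numbers can go by the name of this one barrier. How high is it, and counted from where? Unless something else is named, an energy here is an electronic energy at ωB97M-V/def2-TZVP on geometries from B3LYP-D3(BJ)/def2-SVP in the gas phase, and a barrier is counted from the separated molecules. For this step the calculation finds a barrier of 24.7 kcal/mol at ωB97M-V/def2-TZVP//B3LYP-D3(BJ)/def2-SVP in the gas phase, in electronic energy, above the separated molecules.

Do other levels on the same structures give the same number? Level after level on the same structures (the saddle point and the minima on both sides, from B3LYP-D3(BJ)/def2-SVP), the barrier in electronic energy above the separated molecules in the gas phase reads 19.9 kcal/mol at B3LYP-D3(BJ)/def2-SVP, 18.7 kcal/mol at B3LYP-D3(BJ)/6-31G(d), 23.7 kcal/mol at M06-2X/6-311+G(d,p), 25.8 kcal/mol at M06-2X/def2-TZVP and 24.7 kcal/mol at ωB97M-V/def2-TZVP.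

How does each shift look from the level of the geometries? In one direction, going from B3LYP-D3(BJ)/def2-SVP to B3LYP-D3(BJ)/6-31G(d)//B3LYP-D3(BJ)/def2-SVP, in electronic energy in the gas phase, lowers the barrier, counted from the separated molecules, by 1.2 kcal/mol. In the other, going from B3LYP-D3(BJ)/def2-SVP to M06-2X/6-311+G(d,p)//B3LYP-D3(BJ)/def2-SVP, in electronic energy in the gas phase, raises the barrier, counted from the separated molecules, by 3.8 kcal/mol, and going from B3LYP-D3(BJ)/def2-SVP to M06-2X/def2-TZVP//B3LYP-D3(BJ)/def2-SVP, in electronic energy in the gas phase, raises the barrier, counted from the separated molecules, by 5.9 kcal/mol.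

What does a continuum around the molecules do to the barrier? For one medium, going from the gas phase to a conductor-like polarizable continuum model of toluene at B3LYP-D3(BJ)/def2-SVP, in electronic energy, raises the barrier, counted from the separated molecules, by 1.1 kcal/mol, and going from the gas phase to the SMD (solvation model based on density) continuum model of toluene at B3LYP-D3(BJ)/def2-SVP, in electronic energy, raises the barrier, counted from the separated molecules, by 1.5 kcal/mol. For the other medium, going from the gas phase to a conductor-like polarizable continuum model of acetonitrile at B3LYP-D3(BJ)/def2-SVP, in electronic energy, raises the barrier, counted from the separated molecules, by 2.0 kcal/mol, and going from the gas phase to the SMD (solvation model based on density) continuum model of acetonitrile at B3LYP-D3(BJ)/def2-SVP, in electronic energy, raises the barrier, counted from the separated molecules, by 2.1 kcal/mol.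

Where does the step lead?

The step has a reaction energy of -34.1 kcal/mol at B3LYP-D3(BJ)/def2-SVP in the gas phase, in electronic energy, between the minima at the two ends of the path.

The step also has a reaction energy of -39.0 kcal/mol at ωB97M-V/def2-TZVP//B3LYP-D3(BJ)/def2-SVP in the gas phase, in electronic energy, between the minima at the two ends of the path.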